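`c1ccc([C:8]([CH:7]=[C:10]=[O:9])=[O:3])cc1.CS[C:6]#[CH:5]>>CS[c:6]1[o:3][c:8](-c2ccccc2)[cH:7][c:10](=[O:9])[cH:5]1`

`c1ccc([C:8]([CH:7]=[C:10]=[O:9])=[O:3])cc1.CCO[C:6]#[CH:5]>>CCO[c:6]1[o:3][c:8](-c2ccccc2)[cH:7][c:10](=[O:9])[cH:5]1`

As drawn, from left to right, either reaction is a [4+2] cycloaddition of an alpha-oxoketene with an alkyne to a 4H-pyran-4-one.

The methylthio member and the ethoxy member start from the same alpha-oxoketene, `c1ccc([C:8]([CH:7]=[C:10]=[O:9])=[O:3])cc1`. A phenyl ring stands on C8, the carbonyl carbon that carries O3. C8 is joined to C7, a carbon with one hydrogen, and C7 is joined to C10, the ketene carbon that carries O9. The partner in each reaction is a terminal alkyne: C5 carries a hydrogen, and C6 carries the group that is changed. In the methylthio member the partner is `CS[C:6]#[CH:5]`, with C6 bonded to the sulfur of a methylthio group. In the ethoxy member the partner is `CCO[C:6]#[CH:5]`, with C6 bonded to the oxygen of an ethoxy group. This group is the one change between the reactions, and it stands directly on a reacting atom, C6.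

Two new bonds form in both reactions, O3-C6 and C10-C5, and no bond breaks outright. O3-C8 drops to a single bond, as does C7-C10, and C8-C7 rises to a double bond. The triple bond C6-C5 becomes a double bond. The new ring holds six atoms: O3, C6, C5, C10, C7 and C8. The products are `CS[c:6]1[o:3][c:8](-c2ccccc2)[cH:7][c:10](=[O:9])[cH:5]1` and `CCO[c:6]1[o:3][c:8](-c2ccccc2)[cH:7][c:10](=[O:9])[cH:5]1`. In each, O9 stands on C10 as the ring's carbonyl oxygen, and the phenyl ring on C8 and the changed group on C6 flank O3.

A gap is called only where it is larger than 1.0 kcal/mol; each structure is the one optimised in the gas phase, with the solvent model added by a single-point calculation; both members' barriers are counted from the separated molecules; the barriers are given in electronic energy, all of them at B3LYP-D3(BJ)/def2-SVP. For the methylthio member the barrier in the gas phase is 5.2 kcal/mol, for the ethoxy member it is 2.1 kcal/mol; the gap is 3.1 kcal/mol, and the lower barrier is the ethoxy member's. In a conductor-like polarizable continuum model of toluene one finds a barrier of 6.6 kcal/mol for the methylthio member and of 4.0 kcal/mol for the ethoxy member, a gap of 2.6 kcal/mol with the ethoxy member as the lower. With the change of medium the methylthio member's barrier moves by +1.4 kcal/mol and the ethoxy member's by +1.9 kcal/mol; the gap between the two, counted as the ethoxy member's barrier less the methylthio member's, changes from -3.1 kcal/mol to -2.6 kcal/mol, by 0.5 kcal/mol. For the 301 pairs counted in this class, which 218 reactions make up, barriers move by 1.4 kcal/mol in the median, gaps by 0.2 kcal/mol, each taken without its sign; in eight of ten pairs the gap moves by 0.4 kcal/mol at most; 196 of the pairs have a gap that is called in the gas phase: in the conductor-like model of toluene the order is kept in 181 of these, turned round in none and too close to call in 15; this pair is one of those counted. For a further pair of this class, the gap in the conductor-like model of toluene is estimated as the gap in the gas phase, plus or minus 0.4 kcal/mol in eight cases of ten; against a gap's 0.2 kcal/mol, a barrier's own median move is 1.4 kcal/mol: twice as much or more; these numbers are on the change of medium alone, not on how true the continuum model is. For this pair the gap's move is 0.5 kcal/mol: beyond the 0.4 kcal/mol that covers eight cases of ten; and the order stands: the lower barrier is the ethoxy member's in the gas phase and in the conductor-like model of toluene.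

How often such an estimate holds was counted on some computed cases of the class; for further cases it may hold less often.

The gas-phase barriers are better taken from ωB97M-V/def2-TZVP, which on the same geometries gives 13.2 kcal/mol for the methylthio member and 8.8 kcal/mol for the ethoxy member.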